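`COc1ccc2c(c1)O[C@@H](c1cccnc1)C[C:5]2=[O:4].[RuH2:1]<-1<-2(<-[C-]#[O+])<-[P](C)(CC[NH:6]2CC[P]1(C)C)C`

Next to the metal Ru1 sit two hydrides, H1 among them, and the partner is a chromanone ketone with a methoxy group on its benzene ring and a pyridine ring on the carbon beside the ring oxygen: `COc1ccc2c(c1)O[C@@H](c1cccnc1)C[C:5]2=[O:4].[RuH2:1]<-1<-2(<-[C-]#[O+])<-[P](C)(CC[NH:6]2CC[P]1(C)C)C>>COc1ccc2c(c1)O[C@@H](c1cccnc1)C[C@H:5]2[O-:4].[RuH+:1]<-1<-2(<-[C-]#[O+])<-[NH:6](CC[P]1(C)C)CC[P]2(C)C`. In the starting complex Ru1 holds carbon monoxide and an amine pincer with two dimethylphosphino arms. As drawn, the step is a hydride transfer from ruthenium to a carbonyl carbon, which gives an ion pair. The two molecules form one complex at the start. The neural network potential OrbMol v2 supplied structures and energies. By the drawing, C5-H1 forms while Ru1-H1 breaks.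

The forecaster saw the drawing, the kind of step, the method and a note on the starting form, and no number. The forecaster took the hydrides to lie opposite each other, and it reasoned that H1, across from a strong donor, was unusually ready to leave. It judged that the carbon monoxide withdrew some density while the electron-rich phosphino arms kept the metal a good hydride donor. It expected H6 on N6 to hydrogen-bond to O4 throughout, with that contact building as negative charge gathered on O4 and serving as the main stabilising contact at the transition state. It reasoned that the ketone was a modest acceptor, as the ring oxygen and the methoxy group fed density towards the carbonyl, yet that the labile hydride and the hydrogen bond kept the barrier low. It expected charge separation in the gas phase to cost energy, offset by the alkoxide staying held by H6 and leaning towards the open metal site, and by the new C5-H1 bond replacing the lost pi bond, which gave a mildly uphill step. From this it judged the saddle point somewhat early to central, with Ru1-H1 stretched only modestly and C5-H1 still long, though it was a mistake to infer an early saddle point from an uphill step, which by Hammond's postulate favours a later one.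

OrbMol v2 was fitted to ωB97M-V/def2-TZVPD; a small network taught at this level on similar steps corrected the electronic energies. The electronic energies contain no zero-point energy, and a hydrogen moves in this step. The scale is gas-phase electronic energy, from the starting minimum. The hydride crosses a saddle point 7.9 kcal/mol above the start. The barrier starts from one conformer and arrangement of the partners, and a lower one may exist. The guess for the barrier, 11.0 kcal/mol, was 3.1 kcal/mol too high. The end lies 6.1 kcal/mol above the start. On end minus start the forecaster named 4.0 kcal/mol, which is 2.1 kcal/mol too low. In one direction, forward or back, the barrier lies near the method's error.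

The forecaster's saddle point can now be set beside the computed one. C5-H1 is 1.57 Å at the transition state. The guess of 1.62 Å for C5-H1 in the transition structure turned out 0.05 Å too long. At the transition state Ru1-H1 stands at 1.74 Å. The guess for Ru1-H1 in the transition structure, 1.87 Å, came out 0.13 Å too long. The contact around H6 completes the picture. At the saddle point O4···H6 reads 1.89 Å, and the angle N6-H6-O4 measures 154° in the transition state. N6-H6 is 1.03 Å in the transition state, and at the saddle point Ru1-N6 stands at 2.18 Å. O4-C5 reads 1.26 Å in the transition state, and the angle Ru1-H1-C5 measures 145° at the saddle point. No bond lengths are given for the start and the end, as too few were checked. At the end H6 is still on N6 and holds O4, and the two ions lie together as a pair. At the end H1 still bridges to Ru1, though the drawing shows no bond. Only this step of the cycle was calculated.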